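Groups on and next to the reacting atoms can all be read off the drawing: `[CH:6]#[N+:3][NH-:4].CC/[CH:7]=[CH:9]/[N+](=O)[O-]>>CC[C@@H:7]1[CH:6]=[N:3][NH:4][C@H:9]1[N+](=O)[O-]`. The step drawn here, read from left to right, is a 1,3-dipolar cycloaddition of a nitrile imine to an alkene.

Note to self, nitrile imine side: this is the bare parent, with hydrogen as its one kind of substituent. C6 bears one hydrogen and is triple-bonded to N3. N3 bears no hydrogen and carries the formal plus charge. N4, bonded to N3, bears one hydrogen and carries the formal minus charge.

Alkene side: a nitroalkene, and C7 and C9 are the two ends of its double bond. C7 bears one hydrogen and an ethyl group, so the ethyl methylene stands right next to a reacting atom. C9 bears one hydrogen and the nitro group, whose nitrogen is bonded directly to C9. As drawn, ethyl and nitro stand trans across C7-C9.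

Two bonds form. C6-C7 joins the carbon end of the nitrile imine to the ethyl-bearing carbon, and N4-C9 joins its nitrogen end to the nitro-bearing carbon. C6-N3 drops to a double bond, and C7-C9 drops to a single bond. At the saddle point the reacting atoms form a ring of five atoms.

New in the product is a five-membered ring. In it C6 keeps its hydrogen and is double-bonded to N3, N4 keeps its hydrogen, and the formal charges on N3 and N4 are gone. C7 still bears ethyl and C9 still bears nitro, and both are now stereocentres.

The geometries come from B3LYP-D3(BJ)/def2-SVP; the barriers, electronic energies in the gas phase, count from the complex of the two partners. Counted from the separated molecules this step's barrier at B3LYP-D3(BJ)/def2-SVP is 0.9 kcal/mol: the two first bind to a complex 7.8 kcal/mol below them, and it is from that complex that the climb to the saddle point starts; so the barriers here count from it. One caution: in a basis of this size each partner borrows the other's basis functions once the two are close, which lowers the complex and the transition state by a few kcal/mol against the separated molecules (basis-set superposition). +0.2 kcal/mol: by so much this step's barrier moves from B3LYP-D3(BJ)/def2-SVP, 8.7 kcal/mol, to B3LYP-D3(BJ)/def2-TZVP, 8.9 kcal/mol. The 285 steps of its class computed alike show +0.7 kcal/mol in the median for that change, eight of ten between +0.1 kcal/mol and +1.5 kcal/mol: this step lies inside that span. In eight of ten or more of these steps the class's median, added to the barrier at B3LYP-D3(BJ)/def2-SVP, gave the barrier at B3LYP-D3(BJ)/def2-TZVP to within 0.8 kcal/mol: on a next step of the class computed alike allow for that much. On this step itself 8.7 kcal/mol with the median added gives 9.4 kcal/mol, 0.5 kcal/mol from the 8.9 kcal/mol at B3LYP-D3(BJ)/def2-TZVP: within that allowance; without the median added the miss is 0.2 kcal/mol; this step is one of the 285 steps counted.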